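What could the forecaster see? Only the drawn reaction, `CC[O:2][CH2:4][N:5](C)[CH2:8]N>>C[N:5]=[CH2:4].CC[O:2][CH2:8]N`, the list of bonds that change, and the method to be used. It saw no geometry of the saddle point, no bond order and no energy.

What do the structures say by themselves? The reactant `CC[O:2][CH2:4][N:5](C)[CH2:8]N` carries an ethoxy group on C4 through O2. C4 is bonded to N5, which also bears a methyl group and C8, and C8 bears a primary amino group. On the product side stand two molecules, `C[N:5]=[CH2:4]` and `CC[O:2][CH2:8]N`. Between the two pictures C8-O2 forms, C8-N5 breaks and C4-O2 breaks, while C4-N5 rises to a double bond. The four reacting atoms O2, C4, N5 and C8 make up a ring of four atoms at the transition state.

How did the forecaster reason toward a barrier? The forecaster pictured the oxygen as partly an alkoxide between two carbons with iminium-like character. It reasoned that the lone pair of N5 would support C4 and that the lone pair of the primary amino group would support C8. The forecaster thought that these nitrogen atoms would make the step feasible at all. It also expected poor orbital overlap in a four-centre arrangement and a polarised transition state without a medium to help, and it reasoned that the barrier should therefore be large.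

What did it think of the two bonds to oxygen? The forecaster argued that O2 changes between two very alike carbons, so the partial bonds should be nearly symmetric. It expected C4-O2 to be strongly stretched, and it expected C8-O2 to be slightly longer because that is the bond being made.

Where did it place the transition state? The forecaster reasoned that two sigma bonds are traded for one sigma bond and one pi bond, so the products should lie somewhat above the reactant. It thought that this would push the transition state toward the product side. With the alike carbons in mind, the forecaster guessed a central transition state.

The RGD1 data set reports no path followed from this saddle point at a DFT level; it assigned the saddle point to this reaction with a trained classifier. The saddle point and the energies are the set's: electronic energies at B3LYP-D3/TZVP in the gas phase, each side as the set optimised it, each molecule on its own. Ours, at B3LYP-D3(BJ)/def2-SVP on the set's geometries, are the bond orders (Wiberg, IAO basis) and the IAO charges.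

How long is the new bond to oxygen at the saddle point? The optimised structure has C8-O2 measuring 2.39 Å at the transition state. On this distance, the forecast of 2.15 Å for C8-O2 is 0.24 Å shorter than the calculated value.

And the old bond to oxygen? The same geometry shows C4-O2 measuring 1.58 Å, with a bond order of 0.71 for C4-O2. The forecast of 2.05 Å for C4-O2 is 0.47 Å longer than the calculated value.

What of the carbon-nitrogen bond that breaks? In the calculation it appears as C8-N5 measuring 2.51 Å, and the bond order of C8-N5 at the transition state, 0.24, is smaller than that of C4-O2, 0.71. Its neighbour in the ring has a bond order of 1.28 for C4-N5 at the transition state.

How high is the saddle point? The computed energies give a reaction energy of 17.0 kcal/mol. For the way back there is a reverse barrier above the separate products that comes to 52.4 kcal/mol. In the forward direction the calculation finds a barrier of 69.4 kcal/mol above the reactant. Set beside that number, the blind forecast of 37.0 kcal/mol for the barrier lies 32.4 kcal/mol under the calculated value.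

How far has each bond come at the saddle point? In shares of the change in bond order, C8-N5 stands at 75% of its change in bond order at the transition state, and C4-O2 stands at 23% of its change in bond order. For the forming bond, C8-O2 stands at 17% of its change in bond order. On average the three forming and breaking bonds stand at 38% of their change in bond order. As to the position of the saddle point, the blind forecast that the transition state would be central does not hold: the transition state is early.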